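What could be seen in advance, and what stayed hidden? The forecaster had the drawn structures, the bonds that change and the shape of the approach; it had no energy, no length and no bond order. For the names, partner A is `Cl[c:7]1[cH:1][cH:5][cH:3]o1`, which bears C1, C3, C5 and C7, and partner B is `C=CC(=O)[CH:9]=[CH2:2]`, which bears C2 and C9. Written with its labels, the step is `Cl[c:7]1o[cH:3][cH:5][cH:1]1.C=CC(=O)[CH:9]=[CH2:2]>>C=CC(=O)[C@@H:9]1[C@@H:3]2O[C@@:7](Cl)([CH:1]=[CH:5]2)[CH2:2]1`. C7 bears the chlorine and sits next to the ring oxygen, as does C3 on the other side. C9 is bonded to the carbonyl carbon, and C2 is the methylene end of the same vinyl group. C7-C2 forms and C3-C9 forms, and the reacting atoms make a ring of six atoms at the transition state, which is exo, with the ketone carbonyl group s-cis to the reacting double bond beside it.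

The forecaster reasoned that the ketone would polarise the reacting vinyl group and make C2 its electrophilic end. The bond to that end, C7-C2, was therefore expected to be the shorter of the two at the saddle point. The forecaster thought that the lone pairs of chlorine could support positive character on C7 as that bond develops, which is probably mistaken, since bonding at C7 would put that character on C1, C3 and the ring oxygen instead. C3-C9 was expected to stay long. For the barrier, the forecaster argued that the furan ring would have to give up its cyclic stabilisation and that the exo approach would bring no extra help. The forecaster judged that the energy release would be limited and that the bonds would be partly developed, so that the saddle point should be central.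

What has to be known at the start? The geometry of the saddle point. The optimised structure has C7-C2 at 1.96 Å at the transition state. On this contact, the forecast of 2.12 Å for C7-C2 was 0.16 Å too long. And the other new bond? The same structure places C3-C9 at 2.38 Å. The forecast of 2.42 Å for C3-C9 was 0.04 Å too long, which counts as a hit.

Lengths alone do not tell how much bonding is there, and a definition is needed: by bond order is meant the Wiberg bond order in the IAO basis, by charge the IAO charge, at B3LYP-D3(BJ)/def2-SVP. With that settled, C7-C2 has made 54% of its change in bond order at the transition state, and C3-C9 has made 31% of its change in bond order. As a single figure, on average the two forming bonds stand at 43% of their change in bond order. Regarding the place of the saddle point along the change, the blind forecast that the transition state would be central holds: the saddle point is central.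

How high is the climb, and counted from where? The convention comes in here: barriers are counted from the separated molecules; unless something else is named they are given in electronic energy, in the gas phase, at ωB97M-V/def2-TZVP//B3LYP-D3(BJ)/def2-SVP. At the level of the geometry the calculation gives a barrier of 13.5 kcal/mol in electronic energy above the separated molecules at B3LYP-D3(BJ)/def2-SVP in the gas phase. What is that figure made of? In the split between the partners, the 21.3 kcal/mol of electronic energy to distort partner A, the 10.6 kcal/mol of electronic energy to distort partner B and the electronic interaction energy of -18.4 kcal/mol between them add up to the barrier of 13.5 kcal/mol in electronic energy above the separated molecules at B3LYP-D3(BJ)/def2-SVP in the gas phase. The energy refined on the same geometry yields a barrier of 17.3 kcal/mol in electronic energy above the separated molecules at ωB97M-V/def2-TZVP//B3LYP-D3(BJ)/def2-SVP in the gas phase. Against that number, the blind forecast of 20.0 kcal/mol for the barrier in electronic energy above the separated molecules at ωB97M-V/def2-TZVP//B3LYP-D3(BJ)/def2-SVP in the gas phase was 2.7 kcal/mol too high.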